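How much does the barrier of this rearrangement depend on the level of theory I choose?

Start with the drawn structures, `[CH2:7]=[CH:1][C@H:6](C)[O:2][C:9](=[NH:8])C(Cl)(Cl)Cl` going to `C/[CH:6]=[CH:1]\[CH2:7][NH:8][C:9](=[O:2])C(Cl)(Cl)Cl`. C6 carries a methyl group and O2, and it is bonded to C1, the inner carbon of the vinyl group that ends in C7. O2 leads on to C9, which bears the trichloromethyl group and a double bond to N8. Reading across to the product, N8-C7 forms and O2-C6 breaks. C9-O2 rises to a double bond, as does C6-C1. N8-C9 drops to a single bond, and C1-C7 does too.

The saddle point and the minima on both sides were optimised at B3LYP-D3(BJ)/def2-SVP in gas phase, and each other level here is a single point on those geometries. In the calculation, the reacting atoms at the saddle point form a ring of six atoms, a chair. Two questions stand open. How high is the barrier at each level? How large is the shift from the geometry's own level to each of the others?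

Barriers are counted from the reactant at its lowest located minimum; unless something else is named they are given in electronic energy, in the gas phase, at B3LYP-D3(BJ)/def2-SVP. The step has a barrier in electronic energy above the reactant at its lowest located minimum at B3LYP-D3(BJ)/def2-SVP in the gas phase that comes to 31.0 kcal/mol. It comes with a -18.9 kcal/mol reaction energy in electronic energy between the separate, relaxed molecules of the two sides at B3LYP-D3(BJ)/def2-SVP in the gas phase.

Take the basis set next, with everything else in the level left as it was. This change brings a barrier in electronic energy above the reactant at its lowest located minimum at B3LYP-D3(BJ)/6-31G(d)//B3LYP-D3(BJ)/def2-SVP in the gas phase that comes to 29.4 kcal/mol. Beside it stands a -17.8 kcal/mol reaction energy in electronic energy between the separate, relaxed molecules of the two sides at B3LYP-D3(BJ)/6-31G(d)//B3LYP-D3(BJ)/def2-SVP in the gas phase. As for the shift, in electronic energy in the gas phase, the change from B3LYP-D3(BJ)/def2-SVP to B3LYP-D3(BJ)/6-31G(d)//B3LYP-D3(BJ)/def2-SVP lowers the barrier, counted from the reactant at its lowest located minimum, by 1.7 kcal/mol.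

The next three levels share one functional and differ in basis set. The first of them brings a barrier in electronic energy above the reactant at its lowest located minimum at M06-2X/6-31G(d)//B3LYP-D3(BJ)/def2-SVP in the gas phase that comes to 38.5 kcal/mol. Beside it stands a -15.8 kcal/mol reaction energy in electronic energy between the separate, relaxed molecules of the two sides at M06-2X/6-31G(d)//B3LYP-D3(BJ)/def2-SVP in the gas phase. For this one, in electronic energy in the gas phase, the change from B3LYP-D3(BJ)/def2-SVP to M06-2X/6-31G(d)//B3LYP-D3(BJ)/def2-SVP raises the barrier, counted from the reactant at its lowest located minimum, by 7.4 kcal/mol.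

The second brings a barrier in electronic energy above the reactant at its lowest located minimum at M06-2X/6-311+G(d,p)//B3LYP-D3(BJ)/def2-SVP in the gas phase that comes to 37.9 kcal/mol. With it comes a -15.6 kcal/mol reaction energy in electronic energy between the separate, relaxed molecules of the two sides at M06-2X/6-311+G(d,p)//B3LYP-D3(BJ)/def2-SVP in the gas phase. Here, in electronic energy in the gas phase, the change from B3LYP-D3(BJ)/def2-SVP to M06-2X/6-311+G(d,p)//B3LYP-D3(BJ)/def2-SVP raises the barrier, counted from the reactant at its lowest located minimum, by 6.9 kcal/mol.

The third brings a barrier in electronic energy above the reactant at its lowest located minimum at M06-2X/def2-TZVP//B3LYP-D3(BJ)/def2-SVP in the gas phase that comes to 38.9 kcal/mol. With it comes a -15.1 kcal/mol reaction energy in electronic energy between the separate, relaxed molecules of the two sides at M06-2X/def2-TZVP//B3LYP-D3(BJ)/def2-SVP in the gas phase. Again the shift: in electronic energy in the gas phase, the change from B3LYP-D3(BJ)/def2-SVP to M06-2X/def2-TZVP//B3LYP-D3(BJ)/def2-SVP raises the barrier, counted from the reactant at its lowest located minimum, by 7.8 kcal/mol.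

One level remains, with a functional of its own. It brings a barrier in electronic energy above the reactant at its lowest located minimum at ωB97M-V/def2-TZVP//B3LYP-D3(BJ)/def2-SVP in the gas phase that comes to 37.4 kcal/mol. Beside it stands a -15.3 kcal/mol reaction energy in electronic energy between the separate, relaxed molecules of the two sides at ωB97M-V/def2-TZVP//B3LYP-D3(BJ)/def2-SVP in the gas phase. Finally, in electronic energy in the gas phase, the change from B3LYP-D3(BJ)/def2-SVP to ωB97M-V/def2-TZVP//B3LYP-D3(BJ)/def2-SVP raises the barrier, counted from the reactant at its lowest located minimum, by 6.4 kcal/mol.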